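`Fc1cccc([C:5]2=[CH:6][C:4](=[O:9])[C:10](=[O:1])[O:3]2)c1`

An aryl ring bearing fluorine sits on C5, a lone hydrogen on C6, and carbonyl oxygens on C4 and C10, as drawn here: `Fc1cccc([C:5]2=[CH:6][C:4](=[O:9])[C:10](=[O:1])[O:3]2)c1>>Fc1cccc([C:5]([CH:6]=[C:4]=[O:9])=[O:3])c1.[C-:10]#[O+:1]`.

As drawn, from left to right, this step is a loss of carbon monoxide from a furan-2,3-dione to an alpha-oxoketene.

What is the reactant? It is a five-membered ring of four carbons and one oxygen. Inside the ring, C5 is joined by a double bond to C6, and C5 also holds the ring oxygen O3. C4 carries O9 and C10 carries O1, and the two carbonyl carbons are bonded directly to each other. C10 stands between C4 and O3, so C10, O1 and O3 make up the ester group of the ring.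

Where does the fluorine stand? It sits meta to the aryl carbon bonded to C5. No bond of the aryl ring appears among the changes.

Which bonds are cut? Two bonds break, O3-C10 and C10-C4, and both belong to C10. The ring opens, and C10 is left with O1 as its one partner. C10-O1 rises to a triple bond, which gives carbon monoxide.

Does any new connection appear? None does: no pair of atoms unbonded in the reactant is bonded in the products. The remaining changes are changes of order along the chain that stays behind.

What does that chain look like? O3-C5 rises to a double bond, C6-C5 drops to a single bond, and C4-C6 rises to a double bond. The former ring oxygen O3 is now a ketone oxygen on C5, which still bears the aryl ring. C6 keeps its hydrogen, and C4 holds O9 and C6 and nothing else.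

Counted from the reactant at its lowest located minimum; in this class one molecule passes through the saddle point; all at B3LYP-D3(BJ)/def2-SVP in the gas phase, the geometries and harmonic frequencies too.

Zero-point energy is what a molecule's vibrations keep at absolute zero; a barrier takes in its change from starting point to saddle point.

This reaction's barrier: 28.1 kcal/mol in electronic energy, 25.3 kcal/mol with zero-point energy; the correction is -2.8 kcal/mol.

In the 313 reactions counted for this class the median correction is -2.8 kcal/mol, four in five from -3.0 kcal/mol to -2.5 kcal/mol.

What to try on a further reaction of the class: take off 2.8 kcal/mol, allow a margin of 0.3 kcal/mol; at least four cases in five stayed inside that.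

Here: 28.1 kcal/mol less 2.8 kcal/mol leaves 25.3 kcal/mol, against 25.3 kcal/mol computed: 0.0 kcal/mol apart, inside the margin.

How often such an estimate holds was counted on some computed cases of the class; for further cases it may hold less often.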